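`N#CCC[N+:9]([B-:7](F)(F)[CH2:4][CH:1]=[CH2:3])=[CH2:8]`

Look at the ring of six atoms in which the bonds change, and walk round it with me: C3, C1, C4, B7, N9, C8, and back to C3. Here is the step as drawn: `N#CCC[N+:9]([B-:7](F)(F)[CH2:4][CH:1]=[CH2:3])=[CH2:8]>>N#CCC[N:9]([B:7](F)F)[CH2:8][CH2:3][CH:1]=[CH2:4]`.

As drawn, from left to right, this step is a transfer of the allyl group from boron to the imine carbon within the adduct of an allylborane with an imine, over a ring of six, giving an aminoborane.

Now read the left side. You have a boron, B7, with two fluorines on it and a formal negative charge. B7 is bonded to C4, and C4 is one end of an allyl group whose double bond runs between C1 and C3. B7 is also bonded to N9, which has a formal positive charge and a double bond to C8. N9 carries a third group as well, a two-carbon chain ending in a cyano group. C8 is a methylene end, and so is C3.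

Compare the right side. C3-C8 forms and C4-B7 breaks. C1-C4 rises to a double bond, C3-C1 drops to a single bond, and N9-C8 drops to a single bond. The formal charges on B7 and N9 are gone. The boron keeps its two fluorines and its bond to N9, and the allyl group is now bonded to C8 through C3.

Now to the calculation: here the level is B3LYP-D3(BJ)/def2-SVP in the gas phase, energies are told in electronic energy and a barrier is measured from the minimum at the reactant end of the path, save where something else is named. Also, charges are IAO charges and bond orders are Wiberg bond orders in the IAO basis.

Take C3-C8 and C4-B7 as your two bonds to watch. Once 2% of the stretch of the path in which the bonds change lies behind, the electronic energy at B3LYP-D3(BJ)/def2-SVP in the gas phase has come to 3.2 kcal/mol above the minimum at the reactant end of the path; C3-C8 measures 2.79 Å (bond order 0.06), C4-B7 measures 1.67 Å (0.81).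

Where does the transition state lie? The transition state comes at 46% of the stretch of the path in which the bonds change.

And how long are C3-C8 and C4-B7 at that point? Once 46% of the stretch of the path in which the bonds change lies behind, the electronic energy at B3LYP-D3(BJ)/def2-SVP in the gas phase has come to 10.6 kcal/mol above the minimum at the reactant end of the path; C3-C8 measures 2.12 Å (bond order 0.43), C4-B7 measures 1.90 Å (0.53).

How high is the climb? The calculation gives a barrier of 10.6 kcal/mol at B3LYP-D3(BJ)/def2-SVP in the gas phase, in electronic energy, above the minimum at the reactant end of the path. Beside it stands a barrier of 14.8 kcal/mol at ωB97M-V/def2-TZVP//B3LYP-D3(BJ)/def2-SVP in the gas phase, in electronic energy, above the minimum at the reactant end of the path.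

How far have the bond changes come at the transition state? Judged by how far the bond changes have come at the transition state, 41% on average (under 40% early, over 60% late), the transition state is central; the per cent of the stretch says where it lies on the way, which is another measure.

Do C3-C8 and C4-B7 change together or one after the other? Along the path C3-C8 and C4-B7 change together. In detail, C3-C8 reaches half of its change at 50% of the stretch of the path in which the bonds change, and C4-B7 reaches half of its change at 52% of that stretch. Along the path the bonds change in one stage.

Look once more at C3-C8 and C4-B7. Once 50% of the stretch of the path in which the bonds change lies behind, the electronic energy at B3LYP-D3(BJ)/def2-SVP in the gas phase has come to 10.3 kcal/mol above the minimum at the reactant end of the path; C3-C8 measures 2.08 Å (bond order 0.49), C4-B7 measures 1.94 Å (0.48).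

Note that the point at 50% of that stretch is not the path's end: its energy stands 35.9 kcal/mol above the minimum at the product end of the path. For the whole step you have a -25.6 kcal/mol reaction energy at B3LYP-D3(BJ)/def2-SVP in the gas phase, in electronic energy, between the minima at the two ends of the path. This step's numbers are for its boat transition state.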